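In the reaction `COc1ccc([C:3]2=[CH:7][CH2:2][N:6]=[N:5][CH2:4]2)cc1>>COc1ccc([C:3]([CH:7]=[CH2:2])=[CH2:4])cc1.[N:6]#[N:5]`, which bonds change between the labelled atoms, and what barrier does the step have?

C3 carries a para-methoxyphenyl group, the one substituent on the ring of the reactant `COc1ccc([C:3]2=[CH:7][CH2:2][N:6]=[N:5][CH2:4]2)cc1`. Its neighbour C7 bears one hydrogen, and the carbon-carbon double bond of the ring joins these two atoms. C2 and C4 are methylene carbons: C2 is bound to C7 and N6, and C4 is bound to C3 and N5. A double bond joins N5 and N6, and neither nitrogen bears a hydrogen or a group. The ring has six atoms, in the order C3, C7, C2, N6, N5, C4.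

As drawn, from left to right, this step is a retro-Diels-Alder loss of dinitrogen from a 3,6-dihydropyridazine to a diene.

Two bonds break, the two that tie the nitrogen pair to the carbon frame: C2-N6 breaks and C4-N5 breaks. Their surroundings differ as drawn: C4 is attached to C3, the carbon with the aryl group, while C2 is attached to C7, the carbon with a hydrogen. N5-N6 rises to a triple bond, and the two nitrogen atoms leave as `N#N`. C2-C7 rises to a double bond, C3-C4 rises to a double bond, and C7-C3 drops to a single bond. The six-membered ring is gone. What is new in the diene `[CH2:2]=[CH:7][C:3](=[CH2:4])c1ccc(OC)cc1` is an open chain of four carbons with a double bond at each end, C2 and C4 now being terminal methylene carbons and the aryl group standing on the inner carbon C3.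

The geometries come from B3LYP-D3(BJ)/def2-SVP; the barriers, electronic energies in the gas phase, count from the reactant at its lowest located minimum. -0.1 kcal/mol: by so much this step's barrier moves from B3LYP/def2-SVP, 10.6 kcal/mol, to B3LYP-D3(BJ)/def2-SVP, 10.5 kcal/mol. Its class, 326 steps computed alike, has a median of -0.2 kcal/mol for that change, with eight of ten from -0.8 kcal/mol to +0.4 kcal/mol: this step lies inside that span. The class's median move, -0.2 kcal/mol, is small: what counts on a next step of this class computed alike is the allowance: the barrier at B3LYP/def2-SVP with the median added came within 0.6 kcal/mol of the barrier at B3LYP-D3(BJ)/def2-SVP in eight of ten or more of these steps. On this step itself 10.6 kcal/mol with the median added gives 10.4 kcal/mol, 0.1 kcal/mol from the 10.5 kcal/mol at B3LYP-D3(BJ)/def2-SVP: within that allowance.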